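`COC(=O)c1ccc([C:6]2=[CH:8][O:7][C:5]2(C)C)cc1>>COC(=O)c1ccc([C:6]([CH:8]=[O:7])=[C:5](C)C)cc1`

`CCC(=O)[C:6]1=[CH:8][O:7][C:5]1(C)C>>CCC(=O)[C:6]([CH:8]=[O:7])=[C:5](C)C`

One class holds both reactions shown: taken from left to right as drawn, either one is a four-electron ring opening of a 2H-oxete.

The 4-(methoxycarbonyl)phenyl member and the propanoyl member differ in one group, the substituent on C6. On the left-hand side of each reaction stands a four-membered ring of three carbons and one oxygen. Going round that ring, the atoms are C5, C6, C8 and O7; C6 and C8 share the double bond, C8 bears one hydrogen, and C5 bears two methyl groups. On the right-hand side stands an open-chain molecule in which the ring is gone. O7-C5 breaks, and that is the one bond that breaks in either reaction; no bond joins atoms that are unbonded on the left-hand side. O7-C8 rises to a double bond, and C8 and O7 now form an aldehyde group. C6-C5 rises to a double bond. C8-C6 drops to a single bond. The varied group stands on C6 on both sides, directly on an atom whose bonds change. In the 4-(methoxycarbonyl)phenyl member, a benzene ring is joined to C6 through one ring carbon, and the ester group stands further off, at the para position of that benzene ring. In the propanoyl member, the carbonyl carbon of the propanoyl group is joined directly to C6, and the ethyl end of that group stands further off.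

Only the level changes; the reaction energies stay electronic and in the gas phase; lower means more negative or less positive, and a lower member is named only where the two differ by more than 1.0 kcal/mol; the same structures, those optimised at B3LYP-D3(BJ)/def2-SVP, are used at both levels; a reaction energy is, for both members, the difference between the reactant and the product, each at its lowest located minimum, left-hand side subtracted from right-hand side.

For the reaction energy at B3LYP-D3(BJ)/def2-SVP the calculation returns -18.2 kcal/mol for the 4-(methoxycarbonyl)phenyl member and -16.0 kcal/mol for the propanoyl member: the 4-(methoxycarbonyl)phenyl member is lower in reaction energy by 2.2 kcal/mol.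

The 4-(methoxycarbonyl)phenyl member's reaction energy at B3LYP-D3(BJ)/def2-TZVP amounts to -19.2 kcal/mol, the propanoyl member's to -16.6 kcal/mol; the difference comes to 2.6 kcal/mol, and the lower value belongs to the 4-(methoxycarbonyl)phenyl member.

Run the propanoyl member's reaction forwards and the 4-(methoxycarbonyl)phenyl member's backwards, on paper: the energy of that exchange is the propanoyl member's reaction energy less the 4-(methoxycarbonyl)phenyl member's.

The 4-(methoxycarbonyl)phenyl member's reaction energy shifts by -1.0 kcal/mol between B3LYP-D3(BJ)/def2-SVP and B3LYP-D3(BJ)/def2-TZVP; the propanoyl member's shifts by -0.6 kcal/mol; the difference between the two changes by 0.4 kcal/mol, from +2.2 kcal/mol to +2.6 kcal/mol.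

From 263 reactions of this class 367 pairs were formed and counted: by size, reaction energies shift by 0.9 kcal/mol in the median and differences change by 0.6 kcal/mol; eight in ten differences change by no more than 1.2 kcal/mol; a lower member is named at B3LYP-D3(BJ)/def2-SVP in 302 pairs; at B3LYP-D3(BJ)/def2-TZVP that member stays lower in 285, gives way in none, and the call is too close in 17; this pair is one of the pairs counted for the class.

For one more pair from the class, take the difference as it stands at B3LYP-D3(BJ)/def2-SVP and use that value at B3LYP-D3(BJ)/def2-TZVP: eight pairs out of ten stay within 1.2 kcal/mol; in 285 of the 302 ranked pairs the lower member stays the same; one reaction energy alone shifts by 0.9 kcal/mol in the median, more than the 0.6 kcal/mol of a difference but short of double; the 1.2 kcal/mol reflects how the differences scatter, not how accurate either level is.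

For this pair the rule is off by 0.4 kcal/mol, a miss within the 1.2 kcal/mol that covers eight pairs in ten; at B3LYP-D3(BJ)/def2-SVP as at B3LYP-D3(BJ)/def2-TZVP, the lower reaction energy belongs to the 4-(methoxycarbonyl)phenyl member.

How often such an estimate holds was counted on some computed cases of the class; for further cases it may hold less often.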